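`F[Si:4](F)(F)[CH2:3]/[CH:2]=[CH:1]/Cl>>F[Si:4](F)(F)[C@H:1](Cl)[CH:2]=[CH2:3]`

`C/[CH:1]=[CH:2]/[CH2:3][Si:4](F)(F)F>>C[C@H:1]([CH:2]=[CH2:3])[Si:4](F)(F)F`

As drawn, from left to right, either reaction is a 1,3-silyl shift of an allylsilane.

A single group separates the two structures: the chloro member carries a chlorine atom on C1, and the methyl member carries a methyl group there. The rest of the drawing is identical. Each starting molecule has a three-carbon chain, C3, C2 and C1, with a double bond between C2 and C1. C3 is a methylene carbon bearing Si4, and Si4 holds three fluorine atoms. C1 bears one hydrogen and the group that varies. In both reactions the Si4-C1 bond forms and the Si4-C3 bond breaks, which carries the silicon from one end of the chain to the other. C2-C1 drops to a single bond, and C3-C2 rises to a double bond. The varied group sits directly on C1, the atom that gains the bond to silicon. Each product has a vinyl group, made of C2 and C3, attached to C1, and C1 also holds silicon, hydrogen, and chlorine or methyl.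

Every barrier below is computed at B3LYP-D3(BJ)/def2-SVP in the gas phase; for either member a barrier is the height above the reactant at its lowest located minimum; a gap is called only where it is larger than 1.0 kcal/mol; each structure is optimised at B3LYP-D3(BJ)/def2-SVP, and the harmonic frequencies are computed on it at the same level; to get the zero-point-corrected energy, the harmonic vibrations' zero-point energy is added to the electronic energy.

In electronic energy one finds a barrier of 50.8 kcal/mol for the chloro member and of 47.1 kcal/mol for the methyl member; the gap is 3.7 kcal/mol, and the lower barrier is the methyl member's.

In the zero-point-corrected energy the barrier is 50.0 kcal/mol for the chloro member and 46.5 kcal/mol for the methyl member; the gap is 3.5 kcal/mol, and the lower barrier is the methyl member's.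

Between electronic energy and the zero-point-corrected energy the two barriers move by -0.8 kcal/mol (the chloro member) and -0.6 kcal/mol (the methyl member); the gap, the methyl member's barrier less the chloro member's, goes from -3.7 kcal/mol to -3.5 kcal/mol: a move of 0.2 kcal/mol.

With 245 pairs of 186 reactions of this class counted, the same change of the kind of energy moves a barrier by 1.0 kcal/mol in the median and a pair's gap by 0.1 kcal/mol, sizes without sign; eight of ten gaps move by 0.2 kcal/mol or less; the order that is called in electronic energy, in 158 pairs, stands in the zero-point-corrected energy in 152, is turned round in none and is too close to call in 6; this pair is one of those counted.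

If a further pair of this class is in question, the gap in the zero-point-corrected energy is usually found within 0.2 kcal/mol of the gap in electronic energy; a barrier by itself moves by 1.0 kcal/mol in the median, at least twice as far as a gap (0.1 kcal/mol); none of these numbers says how accurate the harmonic treatment is.

This pair's own move of the gap, 0.2 kcal/mol, lies within the 0.2 kcal/mol that covers eight cases of ten; the pair's order holds: the methyl member has the lower barrier in electronic energy and in the zero-point-corrected energy.

How often such an estimate holds was counted on some computed cases of the class; for further cases it may hold less often.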